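`C[C@@H:7]1[CH:2]=[C:5](c2cccc(F)c2)[CH2:1][S:9]1(=O)=O>>C/[CH:7]=[CH:2]/[C:5](c1cccc(F)c1)=[CH2:1].O=[S:9]=O`

`C[Si](C)(C)O[C:5]1=[CH:2][C@@H:7](C)[S:9](=O)(=O)[CH2:1]1>>C[Si](C)(C)O[C:5](/[CH:2]=[CH:7]/C)=[CH2:1].O=[S:9]=O`

As drawn, from left to right, either reaction is a cheletropic loss of sulfur dioxide from a 3-sulfolene to a diene.

Same in the 3-fluorophenyl member and the trimethylsiloxy member: the reactant is a five-membered cyclic sulfone with one double bond in the ring. Going round that ring, S9 carries two oxo oxygens and is bonded to C1 and C7. C1 is a methylene carbon. C7 carries one hydrogen and a methyl group, which makes it a stereocentre. C2 carries one hydrogen and is bonded to C7. C2 and C5 share the ring double bond, and C5 is bonded to C1.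

The bond changes are the same for the two members. C7-S9 and C1-S9 break, and S9 leaves with its two oxygens as sulfur dioxide. C7-C2 rises to a double bond, C5-C1 rises to a double bond, and C2-C5 drops to a single bond. The other product is an open-chain diene: methylene C1, then C5, C2 and C7, with the methyl group still on C7.

The one changed group sits on C5. In the 3-fluorophenyl member it is a fluorinated benzene ring, attached through a ring carbon. In the trimethylsiloxy member it is an oxygen attached to C5, with a silicon bearing three methyl groups on that oxygen. C5 has no bond to S9; it is the neighbour of C1, which loses its bond to S9. The group stays on C5 in the diene.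

The numbers compared are electronic energies in the gas phase; a barrier means, for both members, the height above the reactant at its lowest located minimum; no structure is optimised anew for either level: the geometries are those of B3LYP-D3(BJ)/def2-SVP; a gap is called only where it is larger than 1.0 kcal/mol.

The 3-fluorophenyl member's barrier stands at 30.6 kcal/mol and the trimethylsiloxy member's at 27.6 kcal/mol at M06-2X/def2-TZVP: the trimethylsiloxy member has the lower barrier, by 3.0 kcal/mol.

At ωB97M-V/def2-TZVP the barrier is 32.3 kcal/mol for the 3-fluorophenyl member and 29.4 kcal/mol for the trimethylsiloxy member, a gap of 2.9 kcal/mol with the trimethylsiloxy member as the lower.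

From M06-2X/def2-TZVP to ωB97M-V/def2-TZVP the 3-fluorophenyl member's barrier moves by +1.7 kcal/mol and the trimethylsiloxy member's by +1.8 kcal/mol; taken as the trimethylsiloxy member's barrier less the 3-fluorophenyl member's, the gap is -3.0 kcal/mol at M06-2X/def2-TZVP and -2.9 kcal/mol at ωB97M-V/def2-TZVP, a move of 0.1 kcal/mol.

Taking the counted pairs of the class together, 438 pairs of 294 reactions, by size, the median move is 2.1 kcal/mol for a barrier and 0.2 kcal/mol for a gap, and eight gaps of ten move by 0.4 kcal/mol or less; among the 280 pairs with a called gap at M06-2X/def2-TZVP the order is the same at ωB97M-V/def2-TZVP for 267, the other way round for none and too close to call for 13; the count takes in this pair too.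

With a further pair of the class in view, carry the gap over from M06-2X/def2-TZVP to ωB97M-V/def2-TZVP unchanged and allow 0.4 kcal/mol, which covers eight cases of ten; the barriers themselves move at least twice as far: 2.1 kcal/mol in the median against 0.2 kcal/mol; the 0.4 kcal/mol comes from the spread of the gaps' moves and says nothing of the error of either level.

Worked on this pair: a move of 0.1 kcal/mol, within the allowance of 0.4 kcal/mol; the pair's order holds: the trimethylsiloxy member has the lower barrier at M06-2X/def2-TZVP and at ωB97M-V/def2-TZVP.

How often such an estimate holds was counted on some computed cases of the class; for further cases it may hold less often.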